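Let us begin with what is on the board: `CC[CH:4]=[N+:1]=[N-:2]` and `CC(C)[C:8]#[C:5]C`. In the diazo compound, C4 carries an ethyl group and one hydrogen. It is double-bonded to N1, which is double-bonded in turn to the terminal N2. N1 bears the formal positive charge and N2 the formal negative one. In the alkyne, a triple bond joins C8 and C5. C8 carries an isopropyl group and C5 a methyl group. Both ends of the triple bond bear an alkyl group, and no heteroatom stands on either of them.

The diazo unit offers two ends, C4 and N2, and the alkyne offers two ends, C8 and C5. We can pair them in two ways. Path 2 is drawn as `CC[CH:4]=[N+:1]=[N-:2].CC(C)[C:8]#[C:5]C>>CC[C@@H:4]1[N:1]=[N:2][C:5](C)=[C:8]1C(C)C`. Here the bonds C4-C8 and N2-C5 form. Its product, `CC[C@@H:4]1[N:1]=[N:2][C:5](C)=[C:8]1C(C)C`, has a ring of five atoms in which the ethyl-bearing C4 is bonded to the isopropyl-bearing C8, and the methyl-bearing C5 is bonded to N2. Path 1 is drawn as `CC[CH:4]=[N+:1]=[N-:2].CC(C)[C:8]#[C:5]C>>CC[C@H:4]1[N:1]=[N:2][C:8](C(C)C)=[C:5]1C`. Here the bonds C4-C5 and N2-C8 form. In its product, `CC[C@H:4]1[N:1]=[N:2][C:8](C(C)C)=[C:5]1C`, the ethyl-bearing C4 is bonded to the methyl-bearing C5, and the isopropyl-bearing C8 is bonded to N2. On both paths C4-N1 drops to a single bond, and the triple bond between C8 and C5 becomes a double bond. The fork comes down to one question: which end of the alkyne goes to C4?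

What would one expect from these structures alone? The forecaster reasoned that the isopropyl group would be the stronger donor of the two alkyl groups. It reasoned that C8 would then have the smaller coefficient in the empty orbital that C4 attacks, but that inference is probably mistaken, as a donor usually gives the carbon that bears it the larger one. The forecaster expected that C4 would bond to C5 and that N2 would take C8. The forecaster thought that the ethyl group on C4 and the isopropyl group on C8 would press on each other on path 2. It thought that on path 1 the ethyl group would face only a methyl group. It thought that the isopropyl group would cost little beside the slender terminal nitrogen. The forecaster expected that path 1 would have the lower barrier.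

Now for the energies: energies are given in electronic energy at ωB97M-V/def2-TZVP//B3LYP-D3(BJ)/def2-SVP in the gas phase and a barrier is counted from the separated molecules, unless something else is named. The blind forecast that path 1 would have the lower barrier does not hold: the barrier in electronic energy above the separated molecules at ωB97M-V/def2-TZVP//B3LYP-D3(BJ)/def2-SVP in the gas phase on path 2, 16.3 kcal/mol, and that on path 1, 16.9 kcal/mol, are about the same. Set side by side, the barrier in electronic energy above the separated molecules at ωB97M-V/def2-TZVP//B3LYP-D3(BJ)/def2-SVP in the gas phase of path 1 and that of path 2 lie 0.6 kcal/mol apart, which counts as about the same. Path 2 and path 1 lie too close to name a winner.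

Let us go to the transition states themselves. In each, the reacting atoms form a ring of five atoms: C4, N1, N2, C8 and C5. To talk about how far the bonds have come, we need a convention: bond orders are Wiberg bond orders in the IAO basis and charges are IAO charges, at B3LYP-D3(BJ)/def2-SVP. The transition state is early in both paths. Comparing the two saddle points, the two paths are about the same in the mean share of their change in bond order that the two forming bonds have made, the charge on C4, the charge on N2 and the synchronicity, all at the transition state.

What differs between the paths is the partner that each alkyne carbon meets, so we look at those two atoms. On path 2 the calculation has -0.10 e on C8 at the transition state of path 2 and -0.07 e on C5. Path 1 has -0.09 e on C5 at the transition state of path 1 and -0.09 e on C8.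

Now the two products at the end of the paths. The reaction energy in electronic energy between the separate, relaxed molecules of the two sides at ωB97M-V/def2-TZVP//B3LYP-D3(BJ)/def2-SVP in the gas phase on path 2, -57.6 kcal/mol, is higher than that on path 1, -59.2 kcal/mol. One more pair of barriers goes on the board: the barrier in electronic energy above the separated molecules at B3LYP-D3(BJ)/def2-SVP in the gas phase on path 2, 12.8 kcal/mol, and that on path 1, 13.6 kcal/mol, are about the same.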